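Which of the new bonds is shorter at the saddle point here, the one to the terminal alkyne carbon or the one to its neighbour?

The step as drawn, with labels on the reacting atoms:

`[CH:6]#[C:9]CNc1cc2nc(c(nc2cc1)C)-c1ccc(cc1)Cl.[N-:1]=[N+:4]=[N:7]c1ccc(cc1)OC>>c1cc(ccc1-c1nc2c(ccc(c2)NC[c:9]2[cH:6][n:1][n:4][n:7]2-c2ccc(cc2)OC)nc1C)Cl`

The drawing shows a cycloaddition of an azide to a terminal alkyne that gives the 1,5-triazole.

Left side first. In the substrate, C6 is the terminal alkyne carbon and carries one hydrogen. C9 is its neighbour, and it carries the methylene group. That methylene is joined to an amine nitrogen, and the nitrogen links to the fused ring system bearing the methyl and chlorophenyl groups. In the anisyl azide, N7 is the nitrogen on the aryl ring, N4 is the middle nitrogen and N1 is the terminal one. The methoxy group stands para to N7 on that ring.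

Now the right side. C6-N1 and C9-N7 form. The product has a new five-membered ring with three nitrogens and two carbons. In that ring N7 keeps its aryl group, C9 keeps its methylene group, and C6 keeps its hydrogen. As drawn, no bond breaks. C6-C9, N7-N4 and N4-N1 all stay in the ring, which leaves open how much bond order each of them has at the saddle point.

A note on terms, for my later self: GFN2-xTB supplied both the charges and the Wiberg bond orders. The neural network potential OrbMol v2 supplied both energies and geometries. The potential imitates ωB97M-V with def2-TZVPD. Energies and geometries both carry a correction from a small network taught on related steps at the potential's target DFT level.

Back to the opening question, then. In the calculation, C6-N1 in the transition state, 2.09 Å, is shorter than C9-N7, 2.17 Å.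

How much bond order do the new bonds carry in that structure? The saddle point shows a C6-N1 bond order of 0.31 in the transition structure and a C9-N7 bond order of 0.24.

What about the alkyne carbons themselves? Between them the calculation yields a C6-C9 bond order of 2.57.

And the azide chain? Here the same structure has an N7-N4 bond order of 1.43 and an N4-N1 bond order of 2.08.

Which partner gives electrons? On charge, the substrate has given up electron density at the transition state, and the anisyl azide has taken up electron density at the transition state.

Energies next, and the terms for them: barriers are counted from the complex of the two partners, in gas-phase electronic energy.

How high is the climb to this structure? The step comes out with a 26.1 kcal/mol barrier. The barrier starts from a single arrangement and conformer of the partners, and a lower one may exist.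

And the product side? The calculation yields an energy change of -66.6 kcal/mol, between the minima at either end.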